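Student: What happens when this four-membered ring comes apart, and how far can I trust a barrier for it?

Tutor: Start with what sits around the ring in the reaction as drawn, `C[C@H:8]1[CH2:7][NH:5][C@@H:3]1N>>C/[CH:8]=[CH:3]/N.[NH:5]=[CH2:7]`. C3 carries an amino group and one hydrogen, and it is bonded to the ring nitrogen N5. Its neighbour C8 carries a methyl group and one hydrogen. C7 is a methylene carbon, and N5 bears one hydrogen. This step takes one molecule to two. What is called its class here: steps of two public data sets, computed anew, whose bonds form, break and change in order between the same elements and in the same pattern as this one's.

Now walk around the reactant, `C[C@H:8]1[CH2:7][NH:5][C@@H:3]1N`. It is a saturated ring of four atoms, three carbons and one nitrogen, joined in the sequence C3, C8, C7, N5. The amino group and the methyl group stand on adjacent ring carbons, and both of these carbons are drawn as stereocentres. Two ring bonds break, C8-C7 and C3-N5, and these two share no atom. The molecule is thereby cut into a piece with three carbons and a piece with one carbon and the ring nitrogen. C3-C8 rises to a double bond, which carries the amino group on C3 and the methyl group on C8, trans to each other as drawn: this piece is an enamine. C7-N5 rises to a double bond: this piece is a small imine, with its methylene end at C7 and its hydrogen on N5. Each of the four ring atoms keeps the hydrogens it carried in the reactant. At the saddle point, C3, C8, C7 and N5 form a ring of four atoms.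

Electronic energies in the gas phase, barriers from the minimum at the reactant end of the path; both levels on geometries from B3LYP-D3(BJ)/def2-SVP. This step's barrier reads 63.5 kcal/mol at B3LYP/def2-SVP and 63.3 kcal/mol at B3LYP-D3(BJ)/def2-SVP, a move by -0.2 kcal/mol. Its class, 85 steps computed alike, has a median of -0.5 kcal/mol for that change, with eight of ten from -0.8 kcal/mol to +0.1 kcal/mol: this step lies inside that span. Between B3LYP/def2-SVP and B3LYP-D3(BJ)/def2-SVP the class's median move is small, -0.5 kcal/mol: on a next step of this class computed alike it is the allowance that counts: 0.6 kcal/mol around the barrier at B3LYP/def2-SVP with the median added, as in eight of ten or more of these steps. This step's own sum, 63.0 kcal/mol, misses its barrier at B3LYP-D3(BJ)/def2-SVP by 0.3 kcal/mol: within the allowance; without the median added the miss is 0.2 kcal/mol; this step is itself among the 85 steps counted.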